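`C[C:9](=[CH2:2])[O:7][CH2:6][C:4]#[C:5]c1ccc(C#N)cc1`

On C9 of the reactant sit a methyl group, O7 and a double bond to the methylene end C2. O7 is bonded to the methylene carbon C6, and C6 is bonded to C4 of the triple bond C4-C5, whose other carbon, C5, carries a phenyl ring with a cyano group. The step as drawn is `C[C:9](=[CH2:2])[O:7][CH2:6][C:4]#[C:5]c1ccc(C#N)cc1>>C[C:9]([CH2:2][C:5](c1ccc(C#N)cc1)=[C:4]=[CH2:6])=[O:7]`. As drawn, from left to right, this step is a propargyl Claisen-type [3,3]-sigmatropic rearrangement to an allene. As drawn, C2-C5 forms and O7-C6 breaks, while C9-O7 and C4-C6 rise to double bonds, C4-C5 drops to a double bond and C2-C9 drops to a single bond. The reacting atoms C2, C9, O7, C6, C4 and C5 form a ring of six atoms at the transition state.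

From the structures one would expect the methyl group on C9 to ease the shift slightly. The forecaster reasoned that the cyano group would pull density from C5 and make C5 a better acceptor for C2, but this mistakes the polarity, as the cyanophenyl ring makes the far alkyne carbon, C4, the electrophilic one. The forecaster argued that the linear alkyne would resist bending into the six-membered arrangement more than an allyl chain would. For the reaction energy, the forecaster reasoned that turning the enol ether into a ketone would be strongly favourable. The forecaster expected the change from arylalkyne to arylallene to cost some energy. These two terms should partly cancel, and conjugation of the allene with the ring should recover a little of the cost.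

The level is ωB97M-V/def2-TZVP//B3LYP-D3(BJ)/def2-SVP in the gas phase, the energies are given in electronic energy and a barrier is counted from the reactant at its lowest located minimum, unless something else is named. For the climb to the saddle point, the calculation finds a 32.7 kcal/mol barrier above the reactant at its lowest located minimum, in electronic energy at ωB97M-V/def2-TZVP//B3LYP-D3(BJ)/def2-SVP in the gas phase. On the height of this climb, the blind forecast of 30.0 kcal/mol for the barrier in electronic energy above the reactant at its lowest located minimum at ωB97M-V/def2-TZVP//B3LYP-D3(BJ)/def2-SVP in the gas phase proved 2.7 kcal/mol too low.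

A second starting point stands beside that one, and from it the calculation has a 29.7 kcal/mol barrier above the minimum at the reactant end of the path, in electronic energy at ωB97M-V/def2-TZVP//B3LYP-D3(BJ)/def2-SVP in the gas phase.

The same structures can also be taken through other levels of theory: keeping the structures of the saddle point and of the minima on both sides as B3LYP-D3(BJ)/def2-SVP gave them, the barrier in electronic energy above the reactant at its lowest located minimum in the gas phase is 28.2 kcal/mol at B3LYP-D3(BJ)/def2-SVP, 29.9 kcal/mol at B3LYP/6-31G(d), 32.3 kcal/mol at M06-2X/6-31G(d), 28.8 kcal/mol at PBE0-D3(BJ)/def2-TZVP and 32.7 kcal/mol at ωB97M-V/def2-TZVP. Taken one at a time, in electronic energy in the gas phase, the change from B3LYP-D3(BJ)/def2-SVP to B3LYP/6-31G(d)//B3LYP-D3(BJ)/def2-SVP raises the barrier, counted from the reactant at its lowest located minimum, by 1.7 kcal/mol. Likewise, in electronic energy in the gas phase, the change from B3LYP-D3(BJ)/def2-SVP to M06-2X/6-31G(d)//B3LYP-D3(BJ)/def2-SVP raises the barrier, counted from the reactant at its lowest located minimum, by 4.1 kcal/mol. Finally for the levels, in electronic energy in the gas phase, the change from B3LYP-D3(BJ)/def2-SVP to PBE0-D3(BJ)/def2-TZVP//B3LYP-D3(BJ)/def2-SVP moves the barrier, counted from the reactant at its lowest located minimum, by 0.6 kcal/mol: the two values count as about the same.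

The path ends at the product `[CH2:6]=[C:4]=[C:5]([CH2:2][C:9](C)=[O:7])c1ccc(C#N)cc1`, in which C9 is a ketone carbon and C4 is the centre of an allene. The step has a reaction energy that comes to -24.7 kcal/mol between the minima at the two ends of the path, in electronic energy at ωB97M-V/def2-TZVP//B3LYP-D3(BJ)/def2-SVP in the gas phase. The path shows a reaction energy that comes to -24.9 kcal/mol between the minima at the two ends of the path, in electronic energy at B3LYP-D3(BJ)/def2-SVP in the gas phase. The calculation reaches a reaction energy that comes to -23.4 kcal/mol between the reactant and the product, each at its lowest located minimum, in electronic energy at ωB97M-V/def2-TZVP//B3LYP-D3(BJ)/def2-SVP in the gas phase. The blind forecast of -14.0 kcal/mol for the reaction energy in electronic energy between the reactant and the product, each at its lowest located minimum at ωB97M-V/def2-TZVP//B3LYP-D3(BJ)/def2-SVP in the gas phase proved 9.4 kcal/mol too high.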